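`CO[C:7]1=[C:9](C=O)[C@H:1]2CC[C@@H:4]1[C:5]2=[O:2]>>CO[C:7]1=[CH:4]CC[CH:1]=[C:9]1C=O.[C-:5]#[O+:2]`

`CO[C:7]1=[C:9](C(F)(F)F)[C@H:1]2CC[C@@H:4]1[C:5]2=[O:2]>>CO[C:7]1=[CH:4]CC[CH:1]=[C:9]1C(F)(F)F.[C-:5]#[O+:2]`

The pair shown is made of two reactions of a single class: from left to right as drawn, a cheletropic loss of carbon monoxide from a cyclic ketone to a diene each time.

In the formyl member and the trifluoromethyl member alike, the left-hand side is one bicyclic ketone: a six-membered carbon ring whose atoms C1 and C4 are bridged by the carbonyl carbon C5, with a double bond C9-C7 in the ring and a methoxy group on C7. The right-hand side of each holds two molecules: carbon monoxide, made of C5 and O2, and a six-membered ring diene. The bonds C1-C5 and C4-C5 are gone on the right-hand side, and C5-O2 is a triple bond there in place of the double bond of the ketone. The ring has two double bonds that the left-hand side lacks, C1-C9 and C7-C4, and C9-C7 drops to a single bond. The one group changed is the substituent on C9: a formyl group in the formyl member, a trifluoromethyl group in the trifluoromethyl member. On both sides it stands on an atom whose bonds change, C9 being an end of C1-C9 and of C9-C7. C9 is bonded to C1, which loses its bond to C5. C4, which loses the other bond to C5, lies two bonds from C9, by way of C7.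

The reaction energies compared come from the single level B3LYP-D3(BJ)/def2-SVP, for the gas phase; the four numbers rest on the structures optimised at B3LYP-D3(BJ)/def2-SVP, on which the harmonic frequencies are computed at the same level; which member has the lower, that is the more negative, reaction energy is said only for differences above 1.0 kcal/mol; a reaction energy is, for both members, the difference between the separate, relaxed molecules of the two sides, left-hand side subtracted from right-hand side; the zero-point-corrected energy of a molecule is its electronic energy together with what its harmonic vibrations hold at absolute zero.

The formyl member's reaction energy in electronic energy amounts to 12.8 kcal/mol, the trifluoromethyl member's to 8.9 kcal/mol, so that the trifluoromethyl member lies 3.9 kcal/mol lower.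

In the zero-point-corrected energy, 8.7 kcal/mol is computed as the reaction energy of the formyl member, 5.1 kcal/mol as that of the trifluoromethyl member: a difference of 3.6 kcal/mol, and the trifluoromethyl member lies lower.

On paper, the trifluoromethyl member's reaction forwards and the formyl member's backwards add up to an exchange, whose energy is the trifluoromethyl member's reaction energy less the formyl member's.

The step from electronic energy to the zero-point-corrected energy changes the reaction energy of the formyl member by -4.1 kcal/mol and that of the trifluoromethyl member by -3.8 kcal/mol; the difference was -3.9 kcal/mol and becomes -3.6 kcal/mol: a change of 0.3 kcal/mol.

Within the class (320 counted pairs from 264 reactions), the median shift of a reaction energy is 4.1 kcal/mol in size, the median change of a difference 0.1 kcal/mol; eight in ten differences change by 0.3 kcal/mol or less; of 192 pairs with a lower member in electronic energy, that member is still the lower in the zero-point-corrected energy in 178, the other one in none, and the call is too close in 14; that count includes this pair.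

If a further pair from the class is to be judged, estimate the difference in the zero-point-corrected energy by the one in electronic energy; eight times out of ten the two lie within 0.3 kcal/mol; the ranking is kept in 178 of 192 ranked pairs; single reaction energies are shifted at least twice as much, 4.1 kcal/mol against 0.1 kcal/mol in the median; the 0.3 kcal/mol reflects how the differences scatter, not how accurate the harmonic treatment is.

In this pair the difference changes by 0.3 kcal/mol, within the rule's 0.3 kcal/mol; and the trifluoromethyl member keeps the lower reaction energy from electronic energy to the zero-point-corrected energy.

How often such an estimate holds was counted on some computed cases of the class; for further cases it may hold less often.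

B3LYP-D3(BJ)/def2-SVP puts the electronic reaction energies too high: on the same geometries ωB97M-V/def2-TZVP gives +7.5 kcal/mol for the formyl member and +5.2 kcal/mol for the trifluoromethyl member.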